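Start with what sits at the reacting atoms in `COC(=O)[N-:6][N+:4](C)=[CH2:9].C[C:8]#[C:3]CO>>COC(=O)[N:6]1[N:4](C)[CH2:9][C:8](C)=[C:3]1CO`. As drawn, from left to right, this step is a 1,3-dipolar cycloaddition of an azomethine imine to an alkyne. What do you see on the first molecule? You see a chain of three atoms: C9, N4 and N6. C9 is a methylene end, double-bonded to N4. N4 carries a methyl group and a formal positive charge, while N6 carries a formal negative charge and a methoxycarbonyl group. And the second molecule? It is an alcohol with a carbon-carbon triple bond between C8 and C3. You find a methyl group on C8 and a hydroxymethyl group on C3. Which bonds have to change? Two new bonds form, C9-C8 and N6-C3. C9-N4 drops to a single bond, and C8-C3 drops to a double bond. What do you get from that? Look at the product: a ring of five atoms, made up of N6, N4, C9, C8 and C3, with both formal charges gone. Every barrier is taken from the separated molecules; the level is B3LYP-D3(BJ)/def2-SVP throughout, and the kind of energy is electronic; every structure stays as optimised in the gas phase; a solvent model changes the energy alone. From a conductor-like polarizable continuum model of acetonitrile to the SMD (solvation model based on density) continuum model of acetonitrile this step's barrier goes from 2.8 kcal/mol to 2.3 kcal/mol, and the shift is -0.5 kcal/mol. Taking the 207 counted steps of the class together, the median of the shifts is -0.7 kcal/mol, and -1.3 kcal/mol to -0.3 kcal/mol is the span of eight in ten; this step belongs to those counted and lies within that span. As for a further step of this class, its barrier in the conductor-like model of acetonitrile less 0.7 kcal/mol stands for the one in the SMD model of acetonitrile; the margin on that is 0.6 kcal/mol, the farthest that the span runs from its median; the margin takes up the spread of the shift: how near a continuum model comes to a real solvent is another matter; more than half of the median shift is margin here (0.6 kcal/mol of 0.7 kcal/mol): the direction carries to a further step, the size much less so. Carried out on this step, the rule gives 2.8 kcal/mol less 0.7 kcal/mol, that is 2.1 kcal/mol, while the SMD model of acetonitrile gives 2.3 kcal/mol; the gap, 0.2 kcal/mol, lies inside the margin; the barrier in the conductor-like model of acetonitrile, left as it is, lies 0.5 kcal/mol from the value computed in the SMD model of acetonitrile.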